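Notes to self on the aminomethyl shift in `C/[C:5](=[C:9](\[O-:8])[CH2:3]N)[NH+:6]=[CH2:1]`, which goes to `C[C:5](=[C:9]=[O:8])[NH:6][CH2:1][CH2:3]N`.

The forecaster pictured a carbon group migrating inside one molecule and discharging the formal charges as it goes. As drawn, the chain runs C1, N6, C5, C9, C3, with the positive formal charge on N6 and the negative one on O8. C3 sits on C9 in the reactant and on C1 in the product. So C3-C9 breaks, C1-C3 forms, C1-N6 drops to a single bond, and the product is drawn neutral, with C5, C9 and O8 cumulated.

The forecaster reasoned that a charge-separated species collapsing into a neutral one should release a lot of energy. It reasoned that the oxygen end would push C3 off C9, and that the iminium carbon would accept the migrating carbon readily. Against this, the forecaster thought that a saturated migrating carbon would have to pass through an awkward bridging geometry, and that this should cost something. The forecaster concluded that the energy released should pull the barrier down and should move the transition state toward the reactant side. For the geometry it expected a forming bond that would still be long, and it expected a breaking bond that would be stretched yet close to intact.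

Now the calculation, geometry to begin with. For reference, the optimised reactant has a C3-C9 distance of 1.53 Å at the reactant end of the path, and the new bond ends up as a C1-C3 distance of 1.54 Å at the product end of the path. At the saddle point the new contact appears as a C1-C3 distance of 2.20 Å at the transition state. On that distance, the forecast of 2.25 Å for C1-C3 came out 0.05 Å too long, which counts as a hit. The old bond of the migrating carbon comes out as a C3-C9 distance of 2.11 Å. The forecast of 1.95 Å for C3-C9 came out 0.16 Å too short.

Next question: how high is the climb? Convention for these notes: energies are given in electronic energy at ωB97M-V/def2-TZVP//B3LYP-D3(BJ)/def2-SVP in the gas phase, unless something else is named, and a barrier is counted from the minimum at the reactant end of the path. The computed path has a 43.9 kcal/mol barrier in electronic energy above the minimum at the reactant end of the path at ωB97M-V/def2-TZVP//B3LYP-D3(BJ)/def2-SVP in the gas phase. As for the height, the blind forecast of 21.0 kcal/mol for the barrier in electronic energy above the minimum at the reactant end of the path at ωB97M-V/def2-TZVP//B3LYP-D3(BJ)/def2-SVP in the gas phase came out 22.9 kcal/mol too low. The two ends of the path are separated by a -10.6 kcal/mol reaction energy in electronic energy between the minima at the two ends of the path at ωB97M-V/def2-TZVP//B3LYP-D3(BJ)/def2-SVP in the gas phase.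

Then how far along the bonds are at the top. A word on definitions: the charges are IAO charges and the bond orders are of Wiberg's kind, in the IAO basis, at B3LYP-D3(BJ)/def2-SVP. The migrating carbon is bound on both sides, showing C1-C3 with a bond order of 0.38 at the transition state and C3-C9 with a bond order of 0.41. In terms of progress, C1-C3 stands at 39% of its change in bond order, and C3-C9 stands at 58% of its change in bond order. Averaged, the two forming and breaking bonds have made 48% of their change in bond order on average. The rest of the chain shows C1-N6 with a bond order of 1.31, C9-O8 with a bond order of 1.84 and C5-C9 with a bond order of 1.42. Regarding where the saddle point lies along the path, the blind forecast that the transition state would be early does not hold: this is a central transition state.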